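`C[C:3](=O)[O:1][N-:7][C:8](=[O:2])[C:9](C)(C)c1ccoc1`

At the reactant end of the path stands a single anion built on the chain of atoms C3, O1, N7, C8 and C9. The step as drawn is `C[C:3](=O)[O:1][N-:7][C:8](=[O:2])[C:9](C)(C)c1ccoc1>>C[C:3](=O)[O-:1].C[C:9](C)(c1ccoc1)[N:7]=[C:8]=[O:2]`. As drawn, from left to right, this step is a Lossen rearrangement of an O-acyl hydroxamate anion to an isocyanate and a carboxylate ion. The formal negative charge of the anion sits on N7, which is bonded to O1 and to C8. O1 carries the acetyl group through C3. C8 bears the doubly bonded O2 and is joined to C9. C9 carries two methyl groups and a carbon atom of a ring. That ring has five atoms, one of them oxygen. On the right of the arrow stand two species. In the neutral one, C9 is bonded to N7, and N7 to C8, with O2 on C8. In the other, O1 sits on C3 and holds the negative charge. Three drawn bonds therefore change their status: C9-N7 forms, while C9-C8 and N7-O1 break. C8-N7 rises to a double bond. C9 keeps its ring and both methyl groups and exchanges C8 for N7 as its partner. The drawing leaves open where on the path the transition state lies and in what sequence the three bonds change.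

Unless something else is named, barriers are counted from the minimum at the reactant end of the path and given in electronic energy, in a conductor-like polarizable continuum model of water, at B3LYP-D3(BJ)/ma-def2-SVP (with p functions on hydrogen); the geometries were optimised in that medium too. Bond orders are Wiberg bond orders in the IAO basis. The labels to watch along the path are C9, N7, C8 and O1. 3% into the stretch of the path in which the bonds change, the electronic energy at B3LYP-D3(BJ)/ma-def2-SVP (with p functions on hydrogen) in a conductor-like polarizable continuum model of water stands at 9.7 kcal/mol above the minimum at the reactant end of the path; C9-N7 is 2.43 Å long (bond order 0.02), C9-C8 is 1.62 Å long (0.85), N7-O1 is 1.63 Å long (0.80).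

Where does the transition state lie? 35% of the stretch of the path in which the bonds change lies before the transition state. Is it early, central or late? Early or late is judged here by the bond orders: on average the three forming and breaking bonds have come 45% of their way at the transition state (early under 40%, late over 60%), which makes it central; the place on the way, in per cent of the stretch, is a second measure. The calculation finds a barrier that comes to 24.0 kcal/mol above the minimum at the reactant end of the path, in electronic energy at B3LYP-D3(BJ)/ma-def2-SVP (with p functions on hydrogen) in a conductor-like polarizable continuum model of water. Beside it stands a barrier that comes to 30.5 kcal/mol above the minimum at the reactant end of the path, in electronic energy at ωB97M-V/def2-TZVP//B3LYP-D3(BJ)/ma-def2-SVP (with p functions on hydrogen) in a conductor-like polarizable continuum model of water. How do C9-C8 and N7-O1 stand against C9-N7 at that saddle point? N7-O1 is further along than C9-N7 at the transition state, and C9-C8 is further along than C9-N7 at the transition state. At the transition state, C9-C8 is less advanced than N7-O1.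

Do the bonds change together or one after the other? Along the path N7-O1 changes before C9-N7, and along the path C9-C8 changes before C9-N7. Along the path the bonds change in one stage. At what point of the stretch is each bond half changed? N7-O1 is half changed at 27% of the stretch of the path in which the bonds change; C9-C8 is half changed at 36% of that stretch; C9-N7 is half changed at 65% of that stretch.

The bond to look at next is C9-N7, the new bond at C9. 76% into the stretch of the path in which the bonds change, the electronic energy at B3LYP-D3(BJ)/ma-def2-SVP (with p functions on hydrogen) in a conductor-like polarizable continuum model of water stands at 3.0 kcal/mol below the minimum at the reactant end of the path; C9-N7 is 1.85 Å long (bond order 0.60), C9-C8 is 2.21 Å long (0.10), N7-O1 is 2.61 Å long (0.01). The path goes on beyond the point at 76% of that stretch: the energy there is still 34.2 kcal/mol above the minimum at the product end of the path. Computed for the step is a -37.2 kcal/mol reaction energy between the minima at the two ends of the path, in electronic energy at B3LYP-D3(BJ)/ma-def2-SVP (with p functions on hydrogen) in a conductor-like polarizable continuum model of water.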